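Question: which bonds are made and which are lost when the two molecules of this step become one? At the reacting atoms of `O=c1o[cH:5][cH:8][cH:7][cH:4]1`, C4 is the ring carbon next to the carbonyl carbon and C5 the ring carbon next to the ring oxygen; in `CC[C:2](C=O)=[CH2:9]`, C2 bears an ethyl group and a formyl group, and C9 is a methylene end; the product side is `CC[C@@:2]1(C=O)[C@H:4]2C(=O)O[C@H:5]([CH:8]=[CH:7]2)[CH2:9]1`.

The step drawn here, read from left to right, is a Diels-Alder reaction of a 2-pyrone with an alkene.

The pyrone is a six-membered ring with one ring oxygen, and the second molecule is an aldehyde with a terminal double bond. The product side holds a single molecule, a bicyclic lactone. Two bonds are new on that side: C4-C2 forms, joining the ring carbon beside the carbonyl carbon to the carbon that bears the ethyl and formyl groups, and C5-C9 forms, joining the ring carbon beside the ring oxygen to the methylene end. No bond breaks outright. C4-C7 drops to a single bond, C8-C5 drops to a single bond and C2-C9 drops to a single bond, while C7-C8 rises to a double bond. C4 and C5 are the bridgehead carbons of the product, linked by three bridges: the carbonyl carbon with the ring oxygen, the pair C7 and C8, and the pair C2 and C9. C2, C4 and C5 are drawn with a defined configuration.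

The level is B3LYP-D3(BJ)/def2-SVP in the gas phase, for geometries and harmonic frequencies too; in this class two molecules become one; each reaction energy is the difference between the separate, relaxed molecules of the two sides: what the product side has, less what the reactant side has. For this step the calculation gives a reaction energy of -21.6 kcal/mol in electronic energy and of -17.5 kcal/mol with zero-point energy: its correction is +4.1 kcal/mol. Every vibration keeps some energy even at absolute zero, its zero-point energy; two molecules end as one, so free motion has turned into further vibrations, and the product side holds more zero-point energy. Leaving the class aside and counting all 22,029 computed steps in which two molecules become one, none larger than 28 non-hydrogen atoms, the middle one of the corrections is +4.5 kcal/mol; four in five stay between +3.4 kcal/mol and +5.6 kcal/mol; for a step whose class is not counted, that gives: electronic reaction energy plus 4.5 kcal/mol, margin 1.1 kcal/mol. That margin comes from the classes counted, most of them cycloadditions, and holds less often outside them. +4.5 kcal/mol is the median correction of 317 counted steps of this one class; four in five of them lie from +4.1 kcal/mol to +4.9 kcal/mol; the step told here stands at the lower end of that range. The reaction energy with zero-point energy of a further step of this class is estimated by its electronic reaction energy plus 4.5 kcal/mol, the margin being 0.4 kcal/mol, as far as that range reaches from the median; the two margins come from how far the corrections scatter; the error of the level itself is in neither. Worked on this step, the rule by the count of molecules gives -17.1 kcal/mol; computed: -17.5 kcal/mol; 0.4 kcal/mol apart, inside the count's margin of 1.1 kcal/mol. Worked with the class's median, -21.6 kcal/mol plus 4.5 kcal/mol comes to -17.1 kcal/mol, 0.4 kcal/mol from the computed -17.5 kcal/mol, inside the class's margin of 0.4 kcal/mol; the two estimates are equally close.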